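`N[CH:5](N)[C:1]#[C:7][NH2:4]`

Both reactants carry an aminoalkyne unit: N4 sits on C7, C7 is joined by a triple bond to C1, and C1 is bonded to the saturated carbon C5. C5 bears the hydrogen H5, one amino group, and one further group, which is the only position that varies. In the amino member, `N[CH:5](N)[C:1]#[C:7][NH2:4]`, that group is a second amino group; in the methyl member, `C[CH:5](N)[C:1]#[C:7][NH2:4]`, it is a methyl group. The varied group therefore stands directly on an atom that gives up a bond. Between reactant and product the bond C5-H5 breaks and the bond C1-H5 forms, and the three atoms C5, H5 and C1 make up a three-membered ring at the saddle point. The products are `N[C:5](N)=[CH:1][C-:7]=[NH2+:4]` and `C/[C:5](N)=[CH:1]/[C-:7]=[NH2+:4]`, each drawn with a formal negative charge on C7 and a formal positive charge on N4.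

The forecaster reasoned that C5 should build up positive character at the transition state. It reasoned that two nitrogen lone pairs on C5 would support such a centre more strongly than one amino group and one methyl group. The forecaster argued that the product of the amino member should also profit from its two nitrogen substituents on the new double bond. From this the amino member was expected to have the smaller barrier, by a clear but limited margin.

For the energies, what follows is electronic energy at B3LYP-D3/TZVP in the gas phase wherever nothing else is named, with each barrier counted from the reactant as the data set optimised it on its own. The energies are the RGD1 data set's own, at B3LYP-D3/TZVP; the set assigned each saddle point to its reaction with a trained classifier and reports no path followed from any of them at a DFT level; bond orders and charges are ours, at B3LYP-D3(BJ)/def2-SVP on the data set's geometries. On which of the two barriers lies below the other: the blind forecast that the amino member would have the lower barrier holds: the barrier in electronic energy at B3LYP-D3/TZVP in the gas phase (above the reactant as the data set optimised it on its own) for the amino member, 46.7 kcal/mol, is lower than that for the methyl member, 50.6 kcal/mol. The calculation gives the difference directly: the barrier in electronic energy at B3LYP-D3/TZVP in the gas phase (above the reactant as the data set optimised it on its own) of the amino member lies 3.9 kcal/mol below that of the methyl member.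

The group stands on C5. The bond to ask about next is C5-H5, set beside its partner C1-H5 in each saddle point. For the amino member the calculation gives this: C1-H5 at the transition state of the amino member, 1.38 Å, and C5-H5, 1.39 Å, are about the same. For the methyl member, C5-H5 at the transition state of the methyl member, 1.41 Å, is longer than C1-H5, 1.34 Å. Setting the forming bond of one member against that of the other, C1-H5 at the transition state of the amino member, 1.38 Å, is longer than that bond at the transition state of the methyl member, 1.34 Å. As to the position of the saddle point between the two sides, the transition state is central in both members.

The charges come next, and for these charges are IAO charges and bond orders are Wiberg bond orders in the IAO basis, at B3LYP-D3(BJ)/def2-SVP on the data set's geometries. At the carbon that bears the varied group, the charge on C5 at the transition state of the methyl member, 0.15 e, is more negative than that at the transition state of the amino member, 0.24 e. Elsewhere in the three-membered ring, the two members are about the same in the C5-H5 distance, the charge on C1 and the charge on H5, all at the transition state. For the two product sides the calculation finds that the reaction energy in electronic energy at B3LYP-D3/TZVP in the gas phase (between the molecules of the two sides, each as the data set optimised it on its own) for the methyl member, -5.9 kcal/mol, is higher than that for the amino member, -14.2 kcal/mol. On the size of the gap between the barriers: the blind forecast of 4.0 kcal/mol for the gap by which the amino member would lie below the other, both barriers taken in electronic energy at B3LYP-D3/TZVP in the gas phase (above the reactant as the data set optimised it on its own), came out 0.1 kcal/mol too large, which counts as a hit.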